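A: In `CC(=O)O/[CH:7]=[CH:10]/[CH:5]=[CH:9]\[CH:8]=[CH:11]/[CH:4]=[CH2:2]>>CC(=O)O[C@@H:7]1[CH2:2]\[CH:4]=[CH:11]/[CH:8]=[CH:9]\[CH:5]=[CH:10]/1` the bond to make is C2-C7, and no bond has to break outright. As drawn, from left to right, this step is an 8 pi electrocyclic ring closure of an octatetraene. The overall barrier would be counted from the lowest conformer of the tetraene; the reactant end of the computed path is a coiled form of the chain that lies above that conformer, so a height counted from that end, as it is here, is smaller and is not the overall barrier of the reaction.

B: What else has to change along the chain?

A: Each of C2-C4, C11-C8, C9-C5 and C10-C7 drops to a single bond. Each of C4-C11, C8-C9 and C5-C10 rises to a double bond. The product carries a ring of eight carbons.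

B: Which groups sit on the reacting atoms?

A: C7 bears the oxygen of the ester group and one hydrogen. C2 is a bare methylene end.

B: Then what does the transition state look like around C2-C7? How far along the path does it lie?

A: The optimised structure has a C2-C7 distance of 2.31 Å at the transition state, beside a C2-C7 distance of 1.53 Å at the product end of the path. The bond orders are of Wiberg's kind, in the IAO basis and the charges are IAO charges, at B3LYP-D3(BJ)/def2-SVP. C2-C7 has made 27% of its change in bond order at the transition state, and the structure shows a C2-C7 bond order of 0.30. The saddle point is early.

B: And the rest of the chain at that point?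

A: Of the bonds drawn single in the tetraene, the calculation has a C4-C11 bond order of 1.35 at the transition state, a C8-C9 bond order of 1.37 and a C5-C10 bond order of 1.37. Of those drawn double, it has a C2-C4 bond order of 1.53 and a C10-C7 bond order of 1.45.

B: C7 has its oxygen and C2 has none. Does charge move at either carbon as the two meet?

A: The calculation places -0.27 e on C2 at the reactant end of the path and -0.26 e on C2 at the transition state. For the oxygen-bearing carbon it places 0.08 e on C7 at the reactant end of the path and 0.08 e on C7 at the transition state.

B: How high is the climb to that saddle point?

A: Unless something else is named, barriers are counted from the minimum at the reactant end of the path and given in enthalpy, in the gas phase, at ωB97M-V/def2-TZVP//B3LYP-D3(BJ)/def2-SVP. For this ring closure, the computed climb is a 5.2 kcal/mol barrier at ωB97M-V/def2-TZVP//B3LYP-D3(BJ)/def2-SVP in the gas phase, in enthalpy, above the minimum at the reactant end of the path.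

B: And where does the step end?

A: The eight-membered ring lies at the close of the path, with a reaction energy of -23.3 kcal/mol at ωB97M-V/def2-TZVP//B3LYP-D3(BJ)/def2-SVP in the gas phase, in enthalpy, between the minima at the two ends of the path.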